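For the step `O(c1c2c(n([C@@H]3OCc4ccccc4OC3)cn2)ncn1)C[CH:5]=[CH2:8].c1([C:6]#[N+:2][O-:3])ccc(F)cc1>>Fc1ccc(cc1)[C:6]1[CH2:8][C@@H:5](COc2c3ncn([C@H]4COc5ccccc5CO4)c3ncn2)[O:3][N:2]=1`, what is the barrier, and how long are the two forming bonds at the saddle point?

On the left, the substrate carries a terminal alkene, the double bond C8-C5, tied through a methylene group and an ether oxygen to a fused ring system. The fluorophenyl nitrile oxide bears its ring on C6. C6 is triple-bonded to N2, which carries the formal positive charge, and O3 carries the formal negative one. In the product, C8-C6 and C5-O3 are new bonds. C8-C5 becomes single, and C6-N2 is drawn as a double bond. The product holds a new five-membered ring of one oxygen, one nitrogen and three carbons. The ether side chain hangs on C5 and the fluorophenyl ring on C6. The reaction is a cycloaddition of a nitrile oxide to a terminal alkene.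

The forecaster saw the structures, the changing bonds, the method and what was asked, but no number. The forecaster judged the alkene unactivated, since the ether oxygen on the allylic carbon should withdraw slightly and should not conjugate. It expected the substrate to behave much like a simple monosubstituted alkene. The forecaster argued that a barrier would arise because the linear dipole must bend and the alkene must pyramidalize. It expected the large substrate to hold the nitrile oxide in the reactants by stacking and dipolar contacts. Some of that attraction should be lost at the saddle point, and the forecaster concluded that the barrier should be the greater for it. The forecaster expected carbon-carbon bonding to run in front. It reasoned that the terminal carbon C8 would be accessible and that C6 would be the main site of overlap. It also expected the C5-O3 contact to stay longer, since oxygen should bond at a greater distance and C5 would bear the substituent.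

Both energies and geometries stem from the neural network potential OrbMol v2. The potential imitates ωB97M-V with def2-TZVPD. A small network trained on related steps at the potential's target DFT level corrected geometries and energies alike. Gas-phase electronic energy is meant, measured from the complex of the two partners.

How high is the step? The calculation arrives at a barrier of 15.1 kcal/mol. The blind guess of 15.0 kcal/mol for the barrier came out 0.1 kcal/mol too low. The whole step carries an energy of reaction of -48.9 kcal/mol between the two end minima. The start is one located arrangement of the partners, in one conformer, which need not be the lowest.

What do the bonds look like? GFN2-xTB supplied the Wiberg bond orders and the charges. The product has C8-C6 at 1.51 Å at the path's product end and C5-O3 at 1.44 Å at the path's end. The two new contacts carry a bond order of 0.25 for C8-C6 at the saddle point and a bond order of 0.18 for C5-O3. Alongside them stand a bond order of 1.71 for C8-C5, a bond order of 2.07 for C6-N2 and a bond order of 1.39 for N2-O3. The substrate has given up electron density at the transition state, and the fluorophenyl nitrile oxide has taken up electron density at the transition state.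

Now the lengths of the two contacts. The saddle point shows C8-C6 measuring 2.20 Å. The forecast of 2.25 Å for C8-C6 was 0.05 Å too long. The carbon-oxygen contact has C5-O3 at 2.28 Å in the transition state. The forecast of 2.40 Å for C5-O3 was 0.12 Å too long.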